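The forecaster had only the drawn structures, the list of bonds that change, the level and the medium before it. It saw no energy, no optimised geometry and no bond order.

What do the drawings show? The whole change is `C=C[C:8]#[N+:6][O-:2].CN(C)/[CH:1]=[CH:3]/C=O>>C=C[C:8]1=[N:6][O:2][C@@H:1](N(C)C)[C@@H:3]1C=O`. As for the names, partner A is `C=C[C:8]#[N+:6][O-:2]`, which bears O2, N6 and C8, and partner B is `CN(C)/[CH:1]=[CH:3]/C=O`, which bears C1 and C3. In partner A a vinyl group stands on C8, and C8 is joined through N6 to O2, which bears the formal negative charge. In partner B the dimethylamino group stands on C1 and the aldehyde group on C3. C8-C3 forms and O2-C1 forms, so a ring of five atoms closes, made of C8, N6, O2, C1 and C3.

How did the forecaster weigh the two ends of each molecule? The forecaster reasoned that the lone pair of the dimethylamino group would push electron density through the double bond onto C3. It reasoned that C3 should therefore be the nucleophilic carbon and C1 the carbon short of electrons. On the other molecule the forecaster pictured C8 as the electrophilic end and O2 as the nucleophilic end. The forecaster concluded that C3 would reach for C8 most strongly, while O2 would approach C1 from a greater distance. The C8-C3 distance at the saddle point was expected to be clearly the shorter of the two.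

What did it think of the height and the place of the saddle point? The forecaster argued that a polarised alkene and a reactive dipole should give a barrier below that of an unactivated alkene. The s-trans arrangement of the aldehyde group relative to the reacting double bond was expected to cost next to nothing. The forecaster inferred that a low barrier and an exothermic ring closure should put the transition state early, with both forming bonds still long against their final lengths.

Now the geometry. At the optimised saddle point the reacting atoms form a ring of five atoms, and the carbon-carbon contact shows a C8-C3 distance of 2.13 Å at the transition state. On that length, the forecast of 2.15 Å for C8-C3 came out 0.02 Å too long, which counts as a hit. When the ring is closed the same pair of atoms stands at a C8-C3 distance of 1.52 Å at the product end of the path.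

Where is the oxygen at that point? The calculation finds an O2-C1 distance of 2.45 Å at the transition state. The forecast of 2.55 Å for O2-C1 came out 0.10 Å too long, which counts as a hit. The closed ring has an O2-C1 distance of 1.48 Å at the product end of the path.

How far have the bonds come? A convention is needed here: by bond order is meant the Wiberg bond order in the IAO basis, by charge the IAO charge, at B3LYP-D3(BJ)/def2-SVP. Counted that way, C8-C3 has made 35% of its change in bond order at the transition state, and O2-C1 has made 19% of its change in bond order. In the mean, the two forming bonds have made 27% of their change in bond order on average. Concerning the place of the saddle point on the path: the blind forecast that the transition state would be early holds: the transition state is early.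

How high is the climb? For the energies, the level is ωB97M-V/def2-TZVP//B3LYP-D3(BJ)/def2-SVP in the gas phase and the energies are given in electronic energy, unless something else is named; a barrier is counted from the separated molecules. The ring closure comes with a -42.0 kcal/mol reaction energy in electronic energy between the separate, relaxed molecules of the two sides at ωB97M-V/def2-TZVP//B3LYP-D3(BJ)/def2-SVP in the gas phase. At the geometry's own level the saddle point stands at a barrier of 5.5 kcal/mol in electronic energy above the separated molecules at B3LYP-D3(BJ)/def2-SVP in the gas phase. The refined energy comes out as a barrier of 9.1 kcal/mol in electronic energy above the separated molecules at ωB97M-V/def2-TZVP//B3LYP-D3(BJ)/def2-SVP in the gas phase. Against this value, the blind forecast of 10.0 kcal/mol for the barrier in electronic energy above the separated molecules at ωB97M-V/def2-TZVP//B3LYP-D3(BJ)/def2-SVP in the gas phase came out 0.9 kcal/mol too high, which counts as a hit.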